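`FC(F)(F)c1ccc([N:3]=[N+:8]=[N-:1])cc1.C/[CH:7]=[CH:6]/C`

Student: How high is the barrier of this cycloaddition, and how does the number depend on the level that is named with it?

Tutor: Begin with the ring in which the bonds change. At the saddle point the reacting atoms N3, N8, N1, C6 and C7 form a ring of five atoms. Three of them come from the azide `FC(F)(F)c1ccc([N:3]=[N+:8]=[N-:1])cc1`. There N3 carries the aryl group with its trifluoromethyl substituent, N8 is the central nitrogen with the formal positive charge, and N1 is the terminal nitrogen with the formal negative charge. The other two, C7 and C6, are the doubly bonded carbons of the alkene `C/[CH:7]=[CH:6]/C`, each bearing one methyl group and one hydrogen.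

Now read the product, `C[C@H:7]1[N:3](c2ccc(C(F)(F)F)cc2)[N:8]=[N:1][C@@H:6]1C`. N3-C7 forms and N1-C6 forms, so the two ends of the azide are each joined to one alkene carbon. C7-C6 drops to a single bond. N3-N8 drops to a single bond as well, while a double bond remains drawn between the central and the terminal nitrogen. Both formal charges are gone from the drawing.

That much the drawings tell. What they leave open is the energy. How high does the saddle point lie above the two separate molecules? And what does each level say about it, once the structures are fixed?

A convention comes before any energy: barriers are counted from the separated molecules; unless something else is named they are given in electronic energy, in the gas phase, at B3LYP-D3(BJ)/def2-SVP. The saddle point and the minima on both sides were optimised at that level, and each other level is a single point on those structures.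

With that settled, keeping the structures of the saddle point and of the minima on both sides as B3LYP-D3(BJ)/def2-SVP gave them, the barrier in electronic energy above the separated molecules in the gas phase is 12.8 kcal/mol at B3LYP-D3(BJ)/def2-SVP, 20.4 kcal/mol at B3LYP/def2-SVP and 13.0 kcal/mol at PBE0-D3(BJ)/def2-SVP.

Take the two other levels one by one, beginning with the one whose name is that of the geometry's own level minus the dispersion correction: in electronic energy in the gas phase, the change from B3LYP-D3(BJ)/def2-SVP to B3LYP/def2-SVP//B3LYP-D3(BJ)/def2-SVP raises the barrier, counted from the separated molecules, by 7.6 kcal/mol. For the reaction as a whole, this level yields a -22.0 kcal/mol reaction energy in electronic energy between the separate, relaxed molecules of the two sides at B3LYP/def2-SVP//B3LYP-D3(BJ)/def2-SVP in the gas phase, set beside a -29.8 kcal/mol reaction energy in electronic energy between the separate, relaxed molecules of the two sides at B3LYP-D3(BJ)/def2-SVP in the gas phase.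

Then comes the level with the other functional name: in electronic energy in the gas phase, the change from B3LYP-D3(BJ)/def2-SVP to PBE0-D3(BJ)/def2-SVP//B3LYP-D3(BJ)/def2-SVP moves the barrier, counted from the separated molecules, by 0.2 kcal/mol, which counts as about the same. What does it say of the way from the two reactants to the product? The single points there lead to a -37.3 kcal/mol reaction energy in electronic energy between the separate, relaxed molecules of the two sides at PBE0-D3(BJ)/def2-SVP//B3LYP-D3(BJ)/def2-SVP in the gas phase.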